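`CC(=O)OC[C:7]1=[CH:8][C@H:3](C)[S:1](=O)(=O)[CH2:2]1>>CC(=O)OC[C:7](/[CH:8]=[CH:3]/C)=[CH2:2].O=[S:1]=O`

`CC(=O)N(C)[C:7]1=[CH:8][C@@H:3](C)[S:1](=O)(=O)[CH2:2]1>>CC(=O)N(C)[C:7](/[CH:8]=[CH:3]/C)=[CH2:2].O=[S:1]=O`

Read from left to right, both reactions drawn here are of one class: each is a cheletropic loss of sulfur dioxide from a 3-sulfolene to a diene.

What stays the same in both reactions is the ring and what happens to it. Each reactant is a five-membered cyclic sulfone with one carbon-carbon double bond in the ring. Going round the ring from sulfur, the atoms are S1, C2, C7, C8 and C3. S1 carries two oxygens, C2 is a methylene carbon, C8 carries one hydrogen, and C3 carries a methyl group and one hydrogen. C3-S1 and C2-S1 break, and S1 leaves with its two oxygens as sulfur dioxide. In the remaining carbon chain, C8-C7 drops to a single bond, C3-C8 rises to a double bond and C7-C2 rises to a double bond. The second product is an open-chain diene with a methylene end at C2 and the methyl group on C3, and C3-C8 is drawn trans.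

The one group that is changed sits on C7. No bond to C7 breaks; C7 is bonded directly to C2, whose bond to S1 breaks, and stands two bonds from C3. In the acetoxymethyl member, C7 bears a methylene carbon that leads through oxygen to an acetyl group. In the acetyl(methyl)amino member, C7 bears a nitrogen directly, and that nitrogen also carries a methyl group and an acetyl group. Each group stays on C7 in the diene.

Either member's barrier starts from the reactant at its lowest located minimum; which barrier is the lower is said only for gaps over 1.0 kcal/mol; every barrier below is computed at B3LYP-D3(BJ)/def2-SVP in the gas phase; no structure is optimised anew for the other kind of energy: geometries and harmonic frequencies are those of B3LYP-D3(BJ)/def2-SVP; 298.15 K and 1 atm, ideal gas, are the conditions of the free energies.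

For the acetoxymethyl member the barrier in electronic energy is 16.2 kcal/mol, for the acetyl(methyl)amino member it is 19.2 kcal/mol, a gap of 3.0 kcal/mol with the acetoxymethyl member as the lower.

In free energy the barrier is 15.0 kcal/mol for the acetoxymethyl member and 16.5 kcal/mol for the acetyl(methyl)amino member: the two lie 1.5 kcal/mol apart, and the acetoxymethyl member has the lower barrier.

Between electronic energy and free energy the two barriers move by -1.2 kcal/mol (the acetoxymethyl member) and -2.7 kcal/mol (the acetyl(methyl)amino member): the gap (the acetyl(methyl)amino member's barrier less the acetoxymethyl member's) goes from +3.0 kcal/mol to +1.5 kcal/mol and so moves by 1.5 kcal/mol.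

Among 397 counted pairs that 293 reactions of the class form, the same change of the kind of energy moves a barrier by 2.5 kcal/mol in the median and a pair's gap by 0.4 kcal/mol, sizes without sign; eight of ten gaps move by 1.2 kcal/mol or less; of the 225 pairs whose gap is called in electronic energy, the order in free energy is the same in 179, the reverse in none and too close to call in 46; the count takes in this pair too.

Where a further pair of the class comes in, the gap in free energy is usually found within 1.2 kcal/mol of the gap in electronic energy; a barrier by itself moves by 2.5 kcal/mol in the median, at least twice as far as a gap (0.4 kcal/mol); how true the harmonic treatment is lies outside these numbers.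

Worked on this pair: a move of 1.5 kcal/mol, beyond the allowance of 1.2 kcal/mol; the pair's order holds: the acetoxymethyl member has the lower barrier in electronic energy and in free energy.

How often such an estimate holds was counted on some computed cases of the class; for further cases it may hold less often.

Outside that comparison, on the same geometries, the more reliable ωB97M-V/def2-TZVP gives electronic barriers of 30.7 kcal/mol for the acetoxymethyl member and 32.6 kcal/mol for the acetyl(methyl)amino member. In free energy, by the same corrections as above, they become 29.5 kcal/mol for the acetoxymethyl member and 29.9 kcal/mol for the acetyl(methyl)amino member, so there the two barriers are too close to rank.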